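On seeing `CN[C:1]1=[N:2][N:5]=[N:8]C1` drawn beside `CN[C:1]12C[N:8]1[N:5]=[N:2]2`, the forecaster thought of a bond made across a ring. C1 bears the methylamino group, and N8 is the ring nitrogen joined to the methylene carbon. The reactant is a ring of five atoms. In the product C1 and N8 are bonded to each other, so the methylene carbon, C1 and N8 make up a small ring, and C1, N2, N5 and N8 make up a second ring that shares the C1-N8 edge with it. As drawn, C1-N8 forms, C1-N2 drops to a single bond, N5-N2 rises to a double bond, and N5-N8 drops to a single bond. No bond of the reactant is cut.

The forecaster reasoned that closing two small rings at once would be costly. It reasoned further that the conjugation of the reactant ring would be given up along the way. In the forecaster's view the methylamino group would stabilise the reactant through donation to C1 and would offer the saturated C1 of the product nothing of the same kind. The forecaster concluded that the climb should exceed that of ordinary pericyclic steps. The forecaster argued that the saddle point should already carry the cost of the small rings and of a pyramidal N8, and that it would therefore look like the product. For the separation of C1 and N8, the forecaster pictured a start at the cross-ring distance of a flat ring and an end at a normal single bond. It reasoned that a product-like saddle point should lie near the end of that range.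

The geometry of the new bond comes first. At the optimised saddle point, where the reacting atoms C1 and N8 form a ring of three atoms with the bridging carbon, the structure has C1-N8 at 1.84 Å at the transition state, and the vibrational analysis gives a single imaginary frequency of 519i cm-1. Regarding this distance, the blind forecast of 1.76 Å for C1-N8 at the transition state was 0.08 Å too short, which counts as a hit. For reference, the path ends with C1-N8 at 1.53 Å at the product end of the path.

The energies need a convention: barriers are counted from the minimum at the reactant end of the path; unless something else is named they are given in electronic energy, in the gas phase, at ωB97M-V/def2-TZVP//B3LYP-D3(BJ)/def2-SVP. Within that convention the two ends of the path are separated by a reaction energy in electronic energy between the minima at the two ends of the path at ωB97M-V/def2-TZVP//B3LYP-D3(BJ)/def2-SVP in the gas phase that comes to 55.8 kcal/mol. Two further functionals were applied to the same geometries, and the barrier in electronic energy above the minimum at the reactant end of the path in the gas phase, always with the saddle point and the minima on both sides as optimised at B3LYP-D3(BJ)/def2-SVP, comes to 66.7 kcal/mol at B3LYP-D3(BJ)/def2-SVP, 64.7 kcal/mol at M06-2X/def2-TZVP and 63.9 kcal/mol at ωB97M-V/def2-TZVP. The blind forecast of 48.0 kcal/mol for the barrier in electronic energy above the minimum at the reactant end of the path at ωB97M-V/def2-TZVP//B3LYP-D3(BJ)/def2-SVP in the gas phase was 15.9 kcal/mol too low.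

What remains is the place of the saddle point between reactant and product, which is read here from the electronic structure. A note on definitions: bond orders are Wiberg bond orders in the IAO basis and charges are IAO charges, at B3LYP-D3(BJ)/def2-SVP. The new bond shows a bond order of 0.53 for C1-N8 at the transition state, and C1-N8 stands at 59% of its change in bond order. Around the ring the calculation finds a bond order of 0.95 for C1-N2, a bond order of 1.82 for N5-N2 and a bond order of 1.11 for N5-N8. The charges of the two atoms that join can be followed as well. C1 carries a charge of 0.24 e on C1 at the reactant end of the path and a charge of 0.27 e on C1 at the transition state. For N8 the corresponding values are a charge of -0.18 e on N8 at the reactant end of the path and a charge of -0.38 e on N8 at the transition state. As to the course of the step, the path runs in one stage. On the position of the saddle point along that path, the blind forecast that the transition state would be late does not hold: the transition state is central.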